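Start with what sits where in `CCC[C@H:8]([CH3:9])[N+:3](C)(C)[O-:2]>>CCC[CH:8]=[CH2:9].C[N:3](C)[OH:2]`: N3 carries two methyl groups, C8 and the oxygen O2, with a formal positive charge on N3 and a formal negative charge on O2. C8 carries a propyl chain, one hydrogen and C9, and C9 is a methyl group that holds H9. The step drawn here, read from left to right, is a Cope elimination. The reactant `CCC[C@H:8]([CH3:9])[N+:3](C)(C)[O-:2]` is an amine oxide, and C8 is a stereocentre as drawn. O2 takes H9 from C9: H9-O2 forms and H9-C9 breaks. C8-N3 breaks in the same step, and C9-C8 rises to a double bond. That gives the terminal alkene `[CH2:9]=[CH:8]CCC`, with C9 now a methylene end, and dimethylhydroxylamine `C[N:3](C)[OH:2]`, where O2 bears the former H9 and N3 is neutral. Gas phase, electronic energies, barriers from the reactant at its lowest located minimum; the geometries come from B3LYP-D3(BJ)/def2-SVP. This step's barrier is 17.0 kcal/mol at B3LYP/def2-SVP and 17.9 kcal/mol at B3LYP-D3(BJ)/def2-SVP: it moves by +0.9 kcal/mol. Of its class 58 steps are computed alike: for them that move has a median of +0.6 kcal/mol, and eight of ten lie between -0.2 kcal/mol and +1.3 kcal/mol: this step lies inside that span. The class moves by +0.6 kcal/mol in the median, by less than its allowance; on a single step the median may help or not; what carries over to a next step computed alike is the barrier at B3LYP/def2-SVP plus the class's median, with an allowance of 0.8 kcal/mol, as an estimate of the barrier at B3LYP-D3(BJ)/def2-SVP: the sum lay that near in eight of ten or more of the steps counted. Left as it stands, this step's 17.0 kcal/mol at B3LYP/def2-SVP lies 0.9 kcal/mol from its barrier at B3LYP-D3(BJ)/def2-SVP; adding the median gives 17.6 kcal/mol and leaves 0.3 kcal/mol: within the allowance. The 58 steps counted include this step. On the same geometries the more reliable ωB97M-V/def2-TZVP gives this step a barrier of 27.0 kcal/mol.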